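A: On seeing `C[N:1]1[C@:7]2(C)[C@:3](C)(N)[C@@:2]12N`, the forecaster thought of a bicyclic cage that should open in one act into an open chain. It pictured the opening as driven by the release of what is stored in two fused three-membered rings.

B: Let me read the drawing myself. N1, C2 and C7 make one three-membered ring. C2, C7 and C3 make the other, and C2-C7 is common to both. N1 carries a methyl group, C2 an amino group, C7 a methyl group, and C3 a methyl and an amino group.

A: Right. C2-C3 breaks and C7-N1 breaks. In the product `C/[N:1]=[C:2](N)/[C:7](C)=[C:3](/C)N` C2-N1 rises to a double bond and C7-C3 rises to a double bond. The four reacting atoms form a ring of four at the transition state.

B: What did the forecaster make of the substituents?

A: The forecaster reasoned that the amino and methyl groups would weaken the two outer bonds and would support the developing double bonds. It thought that the product would lie well below the reactant. From that it inferred a transition state that should look like the reactant, with the breaking bonds only partly stretched.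

B: And the two breaking bonds against each other?

A: The forecaster expected the carbon-carbon bond to be stretched more than the carbon-nitrogen bond. It argued that the groups on C3 would support the developing double bond between C7 and C3.

B: And the height of the barrier?

A: The forecaster weighed the usual cost of such a cage opening against the help that it expected from the substituents. That should, it thought, leave a barrier somewhat under the usual cost.

B: Geometry, then. What does the saddle point look like?

A: The calculation gives C2-C3 at 1.65 Å and C7-N1 at 2.06 Å at the transition state. So the forecast that the carbon-carbon bond would be stretched more than the carbon-nitrogen bond does not hold.

B: Lengths alone say little about bonding. Do we have bond orders?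

A: We do, and a definition goes in front: by bond order is meant the Wiberg bond order in the IAO basis, by charge the IAO charge, at B3LYP-D3(BJ)/def2-SVP on the data set's geometries. On the two breaking bonds: the bond order of C7-N1 at the transition state, 0.57, is smaller than that of C2-C3, 0.71. As shares of each bond's own change: C2-C3 stands at 27% of its change in bond order at the transition state, and C7-N1 stands at 29% of its change in bond order.

B: And averaged?

A: Averaged, on average the two breaking bonds stand at 28% of their change in bond order.

B: What about the bonds that are drawn double in the product?

A: The calculation gives a bond order of 1.17 for C2-N1 at the transition state and a bond order of 1.07 for C7-C3. For the shared bond it gives a bond order of 0.95 for C2-C7.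

B: Any charge on the nitrogen or its neighbour?

A: The calculation puts a charge of -0.34 e on N1 and a charge of 0.21 e on C2.

B: Now energies. Under what convention?

A: For everything that comes now, the level is B3LYP-D3/TZVP in the gas phase and the energies are given in electronic energy, unless something else is named; a barrier is counted from the reactant as the data set optimised it on its own. Bond orders and charges are ours, at B3LYP-D3(BJ)/def2-SVP on the geometries of the RGD1 data set; the energies are that set's own, at B3LYP-D3/TZVP; the set assigned the saddle point to this reaction with a trained classifier, and it reports no path followed from it at a DFT level. The data set lists this step in the opposite direction: the side told here as the reactant is the one that it lists as the product, and the barrier told here is counted from the data set's own energies of the saddle point and of that side.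

B: How high is the climb?

A: The calculation gives a barrier of 22.1 kcal/mol in electronic energy at B3LYP-D3/TZVP in the gas phase (above the reactant as the data set optimised it on its own).

B: And the balance between the two sides?

A: It gives a reaction energy of -66.5 kcal/mol in electronic energy at B3LYP-D3/TZVP in the gas phase (between the molecules of the two sides, each as the data set optimised it on its own). For the way back it gives a reverse barrier of 88.6 kcal/mol in electronic energy at B3LYP-D3/TZVP in the gas phase (above the product as the data set optimised it on its own).

B: Then item by item. The barrier?

A: On the barrier: the blind forecast of 33.0 kcal/mol for the barrier in electronic energy at B3LYP-D3/TZVP in the gas phase (above the reactant as the data set optimised it on its own) lies 10.9 kcal/mol over the calculated value.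

B: The look of the transition state?

A: On its position: the blind forecast that the transition state would be early holds: the saddle point is early.

B: The carbon-carbon bond?

A: On C2-C3: the blind forecast of 2.15 Å for C2-C3 at the transition state is 0.50 Å longer than the calculated value.

B: And the carbon-nitrogen bond?

A: On C7-N1: the forecast of 2.02 Å for C7-N1 is 0.04 Å shorter than the calculated value and counts as a hit.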